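To the forecaster, the step from `N#C[C:2]1=[N:5][C:7](=O)[NH:3]C1` to `N#C[C:2]1([N:5]=[C:7]=O)C[NH:3]1` looked at once like a ring contraction, a shift of one nitrogen atom from one carbon atom to another. The drawn structures set the scene. The reactant is a ring of five atoms. In it C2 carries the cyano group and is doubly bonded to N5. N5 is joined to the carbonyl carbon C7. C7 is joined to N3, which bears a hydrogen atom and is linked through the methylene group back to C2. In the product N3, C2 and the methylene carbon make up a ring of three atoms, and C2 carries an isocyanate group built from N5, C7 and the oxygen atom. For this to happen N3-C2 forms and N3-C7 breaks. As drawn, C2-N5 drops to a single bond and C7-N5 rises to a double bond. The reacting atoms C2, N5, C7 and N3 form a ring of four atoms at the saddle point.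

The forecaster reasoned that the cyano group should make C2 a good place for the incoming nitrogen to attach, so that the new bond would already be quite short at the saddle point, like a stretched single bond. It reasoned that the old bond from N3 to the carbonyl carbon would be largely broken, but that the small ring should keep the two atoms within bonding range. The forecaster thought that the product would lie above the reactant in energy, since a relaxed ring and an amide would be exchanged for a three-membered ring and a cumulated group. The forecaster concluded that the transition state should be late. For the barrier the forecaster argued that an amide bond would have to be given up, that the small ring would have to be paid for, and that a four-centre shift should be unfavourable in its orbitals. It expected a high value, one that the cyano group would soften somewhat.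

The geometry comes first. On the forming side, the optimised saddle point has an N3-C2 distance of 1.78 Å at the transition state, which compares with an N3-C2 distance of 1.46 Å at the product end of the path. The blind forecast of 1.85 Å for N3-C2 at the transition state is 0.07 Å longer than the calculated value and counts as a hit. The breaking bond starts from an N3-C7 distance of 1.38 Å at the reactant end of the path, and the saddle point shows an N3-C7 distance of 1.66 Å at the transition state. For this second length, the forecast of 2.00 Å for N3-C7 is 0.34 Å longer than the calculated value.

How far the electronic change has come is a separate question from the distances. In what follows, by bond order is meant the Wiberg bond order in the IAO basis, by charge the IAO charge, at B3LYP-D3(BJ)/def2-SVP. The two bonds to the migrating nitrogen appear as N3-C2 with a bond order of 0.54 at the transition state and N3-C7 with a bond order of 0.66. The two bonds of N5 within the four-membered array appear as C2-N5 with a bond order of 1.20 and C7-N5 with a bond order of 1.36. Set against the end points of each bond, N3-C2 has covered 56% of the way to its product bond order, and N3-C7 has covered 43% of the way to its product bond order. On average the two forming and breaking bonds stand at 50% of their change in bond order. Along the whole course the path runs in one stage. On the position of the saddle point along the path, the blind forecast that the transition state would be late does not hold: this is a central transition state.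

The energies remain, and a convention is needed for them: barriers are counted from the minimum at the reactant end of the path; unless something else is named they are given in electronic energy, in the gas phase, at ωB97M-V/def2-TZVP//B3LYP-D3(BJ)/def2-SVP. Between reactant and product the calculation gives a reaction energy of 27.8 kcal/mol in electronic energy between the minima at the two ends of the path at ωB97M-V/def2-TZVP//B3LYP-D3(BJ)/def2-SVP in the gas phase. For the climb to the saddle point two other functionals were tried on the same structures. One gives a 71.9 kcal/mol barrier in electronic energy above the minimum at the reactant end of the path at B3LYP-D3(BJ)/def2-SVP in the gas phase. The other yields a 71.2 kcal/mol barrier in electronic energy above the minimum at the reactant end of the path at M06-2X/def2-TZVP//B3LYP-D3(BJ)/def2-SVP in the gas phase. The reference treatment returns a 70.9 kcal/mol barrier in electronic energy above the minimum at the reactant end of the path at ωB97M-V/def2-TZVP//B3LYP-D3(BJ)/def2-SVP in the gas phase. The blind forecast of 50.0 kcal/mol for the barrier in electronic energy above the minimum at the reactant end of the path at ωB97M-V/def2-TZVP//B3LYP-D3(BJ)/def2-SVP in the gas phase lies 20.9 kcal/mol under the calculated value.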